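`CO[C:5]1=[CH:1][CH:9]=[CH:7][C@@H:2]1[SiH3:3]>>CO[C:5]1([SiH3:3])[CH:1]=[CH:9][CH:7]=[CH:2]1`

`CCC(=O)[C:5]1=[CH:1][CH:9]=[CH:7][C@H:2]1[SiH3:3]>>CCC(=O)[C:5]1([SiH3:3])[CH:1]=[CH:9][CH:7]=[CH:2]1`

One class holds both reactions shown: taken from left to right as drawn, either one is a [1,5]-sigmatropic shift of a silyl group around a cyclopentadiene ring.

Both reactions have the same five-membered carbon ring, its atoms in the order C5, C1, C9, C7, C2, with C2 bonded back to C5, and the same silyl group, its silicon labelled Si3. On the left-hand side of each, the silyl group stands on C2, a ring carbon that also carries one hydrogen, and the double bonds of the ring are C5-C1 and C9-C7. On the right-hand side of each, the silyl group stands on C5. Si3-C5 is the new bond, and Si3-C2 is lost. In the ring, C5-C1 drops to a single bond and C9-C7 drops to a single bond; C1-C9 rises to a double bond and C2-C7 rises to a double bond.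

The one group changed from one member to the other stands on C5. In the methoxy member it is a methoxy group, joined to C5 through its oxygen; in the propanoyl member it is a propanoyl group, joined to C5 through its carbonyl carbon. On the left-hand side this group is on an atom whose bonds change, next to C2, the carbon bearing the silyl group. On the right-hand side it shares C5 with the silyl group, on the atom of the new bond.

Lower means more negative or less positive, and a lower member is named only where the two differ by more than 1.0 kcal/mol; for both members the reaction energy is taken between the reactant and the product, each at its lowest located minimum, right-hand side less left-hand side; in the solvent model no structure is relaxed again: reactants and products stand as optimised in the gas phase; the four reaction energies are electronic energies, computed at B3LYP-D3(BJ)/def2-SVP.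

Taken in the gas phase, the reaction energy is 14.8 kcal/mol in the methoxy member's case and 6.5 kcal/mol in the propanoyl member's: the propanoyl member is lower in reaction energy by 8.3 kcal/mol.

In a conductor-like polarizable continuum model of acetonitrile, 14.8 kcal/mol is computed as the reaction energy of the methoxy member, 6.8 kcal/mol as that of the propanoyl member, so that the propanoyl member lies 8.0 kcal/mol lower.

Subtracting the methoxy member's reaction energy from the propanoyl member's gives the energy of a formal exchange: the propanoyl member's reaction forwards, the methoxy member's backwards.

The shifts from the gas phase to the conductor-like model of acetonitrile are 0.0 kcal/mol (the methoxy member) and +0.3 kcal/mol (the propanoyl member); the difference between the two changes by 0.3 kcal/mol, from -8.3 kcal/mol to -8.0 kcal/mol.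

From 106 reactions of this class 127 pairs were formed and counted: by size, reaction energies shift by 0.2 kcal/mol in the median and differences change by 0.4 kcal/mol; eight in ten differences change by no more than 0.6 kcal/mol; ranking is possible in the gas phase for 108 pairs: in the conductor-like model of acetonitrile the ranking comes out the same in 104, opposite in none, too close to call in 4; this pair was itself counted.

Looking ahead to the next pair of this class, the difference in the gas phase is kept as the estimate in the conductor-like model of acetonitrile, with 0.6 kcal/mol either way covering eight cases out of ten; in 104 of the 108 ranked pairs the lower member stays the same; for a single reaction energy the median shift, 0.2 kcal/mol, is not above the 0.4 kcal/mol by which a difference changes; what is measured is the change of medium, not the error of the continuum model.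

The rule, applied to this pair, misses by 0.3 kcal/mol, within the 0.6 kcal/mol allowed; the ranking is the same both times: the propanoyl member lies lower in the gas phase and in the conductor-like model of acetonitrile.

How often such an estimate holds was counted on some computed cases of the class; for further cases it may hold less often.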